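`Clc1ccccc1[N:1]=[N+:9]=[N-:7].O=C1OC[CH:6]=[CH:8]1`

Notes for later: one step, several levels. Start with what stands where. On the azide, N1 carries the benzene ring, and that ring has a chlorine on the carbon next to the one bearing N1. N9 is the central nitrogen, and N7 is the terminal one, with no group on it. On the alkene partner, the double bond C8-C6 lies inside a five-membered ring. C8 is bonded to the carbonyl carbon of the ring ester. C6 is bonded to the ring methylene, whose other neighbour is the ring oxygen. Each of the two alkene carbons carries one hydrogen.

Written out, the step is `Clc1ccccc1[N:1]=[N+:9]=[N-:7].O=C1OC[CH:6]=[CH:8]1>>O=C1OC[C@H:6]2[N:7]=[N:9][N:1](c3ccccc3Cl)[C@@H:8]12`.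

As drawn, from left to right, this step is a 1,3-dipolar cycloaddition of an azide to an alkene.

Reading the drawing: N1 ends up on C8 and N7 on C6, so two new bonds form, N1-C8 and N7-C6. In the same step N1-N9 drops to a single bond, and C8-C6 drops to a single bond. The chlorinated ring stays on N1, so in the product it stands one atom away from C8.

The saddle point and the minima on both sides were optimised at B3LYP-D3(BJ)/def2-SVP in gas phase, and at the saddle point the reacting atoms form a ring of five atoms. Each other level here is a single point on those structures. Two things are open. How high is the barrier, and what is the reaction energy? And how far do those two numbers differ from one level to the next?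

What follows is electronic energy at B3LYP-D3(BJ)/def2-SVP in the gas phase, with each barrier counted from the separated molecules, wherever nothing else is named.

The calculation gives a barrier of 11.3 kcal/mol above the separated molecules, in electronic energy at B3LYP-D3(BJ)/def2-SVP in the gas phase. For the whole reaction it has a -23.9 kcal/mol reaction energy between the separate, relaxed molecules of the two sides, in electronic energy at B3LYP-D3(BJ)/def2-SVP in the gas phase.

Next comes ωB97X-D/6-311+G(d,p). Here the saddle point lies at a barrier of 16.7 kcal/mol above the separated molecules, in electronic energy at ωB97X-D/6-311+G(d,p)//B3LYP-D3(BJ)/def2-SVP in the gas phase. The two ends of the step are separated by a -28.0 kcal/mol reaction energy between the separate, relaxed molecules of the two sides, in electronic energy at ωB97X-D/6-311+G(d,p)//B3LYP-D3(BJ)/def2-SVP in the gas phase. Set against B3LYP-D3(BJ)/def2-SVP, ωB97X-D/6-311+G(d,p)//B3LYP-D3(BJ)/def2-SVP raises the barrier, counted from the separated molecules, by 5.4 kcal/mol; both barriers are in electronic energy in the gas phase.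

Third on my list is ωB97X-D/def2-TZVP, with its own single points on those structures. The saddle point now comes out with a barrier of 19.8 kcal/mol above the separated molecules, in electronic energy at ωB97X-D/def2-TZVP//B3LYP-D3(BJ)/def2-SVP in the gas phase. For the reaction as a whole there is a -24.4 kcal/mol reaction energy between the separate, relaxed molecules of the two sides, in electronic energy at ωB97X-D/def2-TZVP//B3LYP-D3(BJ)/def2-SVP in the gas phase. Set against B3LYP-D3(BJ)/def2-SVP, ωB97X-D/def2-TZVP//B3LYP-D3(BJ)/def2-SVP raises the barrier, counted from the separated molecules, by 8.5 kcal/mol; both barriers are in electronic energy in the gas phase.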